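`O=[C:4]=[CH:9]c1cccs1.Fc1cc(F)cc([CH:3]=[O:2])c1>>O=[C:4]1[C@H:9](c2cccs2)[C@H:3](c2cc(F)cc(F)c2)[O:2]1`

`O=[C:4]=[CH:9]F.Fc1cc(F)cc([CH:3]=[O:2])c1>>O=[C:4]1[C@H:9](F)[C@H:3](c2cc(F)cc(F)c2)[O:2]1`

The two reactions drawn here belong to one class: read from left to right, each is a [2+2] cycloaddition of a ketene with a carbonyl compound to a beta-lactone.

The one change between the two drawings is the group on C9: the 2-thienyl member carries a thiophene ring there, bonded through the ring carbon next to sulfur, and the fluoro member carries a fluorine atom. C9 also bears a hydrogen in both members. In each ketene, C9 is double-bonded to C4, and C4 is double-bonded to the ketene oxygen. The other partner is the same in both members: a benzaldehyde with a fluorine on each of the two meta positions, whose aldehyde carbon is C3 and whose aldehyde oxygen is O2. Two bonds form: C9-C3 and C4-O2. No bond breaks. C9-C4 drops to a single bond, and C3-O2 drops to a single bond. C4 keeps the ketene oxygen as a carbonyl. The changed group sits directly on an atom that gains a bond: C9. The difluorophenyl ring sits on C3, the partner carbon of that new bond.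

Each product is a beta-lactone. Its ring has four members. Going round from C4, the ring runs through C9, C3 and O2 and closes on C4. In the product of the 2-thienyl member, C9 holds the thiophene ring and a hydrogen; in the product of the fluoro member, C9 holds fluorine and a hydrogen. In both products, C3 holds the difluorophenyl ring and a hydrogen, and C9 and C3 are drawn as stereocentres.

The barriers are given in electronic energy, in the gas phase; a barrier means, for both members, the height above the separated molecules; the geometries come from B3LYP-D3(BJ)/def2-SVP for both levels; a gap is called only where it is larger than 1.0 kcal/mol.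

At B3LYP-D3(BJ)/def2-SVP one finds a barrier of 12.5 kcal/mol for the 2-thienyl member and of 8.1 kcal/mol for the fluoro member: the fluoro member has the lower barrier, by 4.4 kcal/mol.

The 2-thienyl member's barrier stands at 15.8 kcal/mol and the fluoro member's at 10.6 kcal/mol at B3LYP-D3(BJ)/def2-TZVP; the fluoro member's is the lower by 5.2 kcal/mol.

The 2-thienyl member's barrier moves by +3.3 kcal/mol from B3LYP-D3(BJ)/def2-SVP to B3LYP-D3(BJ)/def2-TZVP, the fluoro member's by +2.5 kcal/mol; the fluoro member's barrier less the 2-thienyl member's makes a gap of -4.4 kcal/mol before the change and of -5.2 kcal/mol after, a move of 0.8 kcal/mol.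

With 461 pairs of 357 reactions of this class counted, the sizes of the moves have these medians: 2.8 kcal/mol for a barrier, 0.4 kcal/mol for a gap; for eight of ten gaps the move is 0.8 kcal/mol or less; the order that is called at B3LYP-D3(BJ)/def2-SVP, in 338 pairs, stands at B3LYP-D3(BJ)/def2-TZVP in 323, is turned round in none and is too close to call in 15; this pair is among those counted.

Turning to a further pair of the class, what the gap is at B3LYP-D3(BJ)/def2-SVP serves as the estimate at B3LYP-D3(BJ)/def2-TZVP, and eight of ten stay within 0.8 kcal/mol of that; the barriers themselves move at least twice as far: 2.8 kcal/mol in the median against 0.4 kcal/mol; these numbers are on the change of level alone, not on how true either level is.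

This pair's own move of the gap, 0.8 kcal/mol, lies within the 0.8 kcal/mol that covers eight cases of ten; the fluoro member has the lower barrier at B3LYP-D3(BJ)/def2-SVP and at B3LYP-D3(BJ)/def2-TZVP alike: the order holds.

How often such an estimate holds was counted on some computed cases of the class; for further cases it may hold less often.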